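I have two bonds to make in `CC(C)/[CH:2]=[S+:1]/[O-:8].Fc1cccc([CH:6]=[CH2:3])c1>>CC(C)[C@@H:2]1[S:1][O:8][C@H:6](c2cccc(F)c2)[CH2:3]1`: C2-C3 and O8-C6. Nothing breaks outright as drawn. C2-S1 drops to a single bond, and C3-C6 drops to a single bond. I read the partners one at a time. In `CC(C)/[CH:2]=[S+:1]/[O-:8]`, C2 carries the isopropyl group and a hydrogen, and it is doubly bonded to S1. S1 holds the formal plus charge and O8 the formal minus charge, and the two are singly bonded. In `[CH2:3]=[CH:6]c1cccc(F)c1`, C3 is the methylene end of the alkene. C6 is the other alkene carbon, and it carries a phenyl ring with fluorine in the meta position. So C2 joins C3, and O8 joins C6. C2, S1, O8, C6 and C3 end up in one ring. That ring in `CC(C)[C@H]1C[C@@H](c2cccc(F)c2)OS1` has five atoms.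

The step drawn here, read from left to right, is a 1,3-dipolar cycloaddition of a sulfine (a thiocarbonyl oxide) to an alkene.

Before I walk the path, I fix what my numbers mean. What follows is electronic energy at B3LYP-D3(BJ)/def2-SVP in the gas phase wherever nothing else is named, with each barrier counted from the complex of the two partners. Bond orders are Wiberg bond orders in the IAO basis and charges are IAO charges.

I follow C2-C3 and O8-C6 from the reactant end. At 24% of the stretch of the path in which the bonds change the electronic energy at B3LYP-D3(BJ)/def2-SVP in the gas phase is 11.7 kcal/mol above the complex of the two partners, with C2-C3 at 2.37 Å (bond order 0.20), O8-C6 at 2.59 Å (0.10).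

Where, as C2-C3 and O8-C6 form, does the transition state lie? The transition state comes at 39% of the stretch of the path in which the bonds change. At that saddle point I look at the same two bonds, C2-C3 and O8-C6. At 39% of the stretch of the path in which the bonds change the electronic energy at B3LYP-D3(BJ)/def2-SVP in the gas phase is 13.9 kcal/mol above the complex of the two partners, with C2-C3 at 2.11 Å (bond order 0.45), O8-C6 at 2.46 Å (0.20). The climb to this saddle point comes out as a barrier in electronic energy above the complex of the two partners at B3LYP-D3(BJ)/def2-SVP in the gas phase that comes to 13.9 kcal/mol. Right beside it stands a barrier in electronic energy above the complex of the two partners at ωB97M-V/def2-TZVP//B3LYP-D3(BJ)/def2-SVP in the gas phase that comes to 22.2 kcal/mol.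

How far have the bond changes come at this saddle point? Judged by how far the bond changes have come, the transition state is early. Which of C2-C3 and O8-C6 has come further here? C2-C3 is further along than O8-C6 at the transition state. And do the two bonds change together or one after the other? Along the path C2-C3 changes before O8-C6. Each new bond has its own mark: C2-C3 is half changed at 41% of the stretch of the path in which the bonds change, and O8-C6 is half changed at 70% of that stretch. The path has a single stage.

Then I return to O8-C6, with C2-C3 beside it. At 76% of the stretch of the path in which the bonds change the electronic energy at B3LYP-D3(BJ)/def2-SVP in the gas phase is 3.7 kcal/mol below the complex of the two partners, with C2-C3 at 1.60 Å (bond order 0.94), O8-C6 at 2.00 Å (0.57). At 76% of that stretch the path is not yet at its end: the energy there lies 29.6 kcal/mol above the minimum at the product end of the path. The whole step carries a reaction energy of -33.3 kcal/mol in electronic energy between the minima at the two ends of the path at B3LYP-D3(BJ)/def2-SVP in the gas phase. Oxidised sulfur needs a larger basis than def2-SVP. B3LYP-D3(BJ)/def2-SVP puts this step's reaction energy too low: on the same geometries ωB97M-V/def2-TZVP gives -29.1 kcal/mol.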